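Which groups sit on or next to the reacting atoms? The reaction as drawn is `CN(C)C(=O)[C@H:6]1O[CH2:4][CH:1]=[CH:2]1>>CN(C)C(=O)[c:6]1o[cH:4][cH:1][cH:2]1.[H][H]`.

As drawn, from left to right, this step is a loss of dihydrogen from a five-membered ring (a 1,4-elimination across the ring).

What does the reactant carry? The molecule `CN(C)C(=O)[C@@H:6]1[CH:2]=[CH:1][CH2:4]O1` is a dihydrofuran with a dimethylamide group on the ring. Its ring has five atoms: C6, the ring oxygen, C4, C1 and C2. C6 bears the carbonyl carbon of the dimethylamide group, the ring oxygen, C2 and the hydrogen H6, and it is the one stereocentre drawn in the reactant. C4 is a methylene carbon: it bears H4, a second hydrogen, the ring oxygen and C1. Both carbons that give up a hydrogen are therefore bonded to the ring oxygen. C1 and C2 each carry one hydrogen, and the double bond between them is the only carbon-carbon double bond of the ring.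

Where do the two hydrogens go? C6-H6 breaks and C4-H4 breaks. H6-H4 forms, and the two atoms depart as dihydrogen, `[H][H]`. The second hydrogen on C4 stays in place, and the dimethylamide group and both carbon-oxygen bonds of the ring stand unchanged as drawn.

What is new in the ring of `CN(C)C(=O)[c:6]1[cH:2][cH:1][cH:4]o1`? C6-C2 rises to a double bond, C1-C4 rises to a double bond, and C2-C1 drops to a single bond, which makes the ring a furan. C4 now carries one hydrogen, and C6 carries the dimethylamide group as its one substituent outside the ring.

Both barriers are electronic energies in the gas phase, counted from the reactant at its lowest located minimum, on geometries from B3LYP-D3(BJ)/def2-SVP.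

This step's barrier reads 51.0 kcal/mol at B3LYP/def2-SVP and 49.6 kcal/mol at B3LYP-D3(BJ)/def2-SVP, a move by -1.4 kcal/mol. The class's own record, 159 steps computed alike: a median move of -1.5 kcal/mol, eight of ten from -2.1 kcal/mol to -0.9 kcal/mol: this step lies inside that span. The barrier at B3LYP/def2-SVP with the class's median added came within 0.6 kcal/mol of the barrier at B3LYP-D3(BJ)/def2-SVP in eight of ten or more of these steps: allow for as much on a next step of the class. For this step too the sum came within the allowance: 49.5 kcal/mol, 0.1 kcal/mol from its barrier at B3LYP-D3(BJ)/def2-SVP; without the median added the miss is 1.4 kcal/mol; this step is one of the 159 steps counted.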